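The groups next to the metal open this answer, and they are read from the step as drawn: `[CoH:1]<-1(<-[P:5](C)(c2ccccc2)C)(<-[C-]#[O+])(<-[CH:3](COn2c(nc3ccc(OC)cc23)C=C)=[CH2:6]1)<-[C-:4]#[O+]>>[Co:1]([CH2:6][CH2:3]COn1c2c(nc1C=C)ccc(OC)c2)(<-[C-:4]#[O+])(<-[P:5](c1ccccc1)(C)C)<-[C-]#[O+]`. At the start Co1 carries dimethylphenylphosphine and two carbon monoxide ligands. Arrows in the drawing mark atoms through which ligands lend electrons to the metal, and neighbouring carbons with arrows are held side-on as one unit. Cobalt also holds the hydride H1 and the alkene C3-C6. C6 is the terminal methylene of that alkene, and C3 carries a side chain that ends, through an oxygen on a ring nitrogen, in a methoxybenzimidazole bearing a vinyl group. The labelled ligand atoms, P5 and the carbonyl carbon C4, stay on Co1 in both drawings.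

What happens here is a hydride shift from cobalt to the inner carbon of a bound alkene. H1 is the atom that travels, and the end form is a cobalt alkyl with C6 attached to Co1 and the side chain still on C3. C3-H1 forms while Co1-H1 and Co1-C3 turn into an agostic contact. Both geometries and energies were taken from OrbMol v2, which is a neural network potential; OrbMol v2 approximates ωB97M-V/def2-TZVPD, and a small network trained at that level on similar steps corrected energies and geometries alike.

The drawing leaves several matters open, and an exam answer ought to put them as questions. Does the metal let go of the new unit at the end? Though it is not drawn, at the end H1 and C3 are still held by Co1, an agostic contact. How does the alkene lie against the hydride? At the start the alkene lies across the line from Co1 to H1, and at the saddle point it is still partly turned. Does the phosphine change its place on cobalt? On Co1, P5 starts beside H1, and at the end it still stands beside H1. Which spin state applies? The complex was treated as a singlet throughout. What of other ligand arrangements, and of the vinyl group on the benzimidazole? Forms with the ligands rearranged were not computed, and no other reactive group of the molecule was tried.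

The lengths now give the shape at the three points, beginning with the travelling hydrogen. C3-H1 runs from 1.62 Å at the saddle to 1.17 Å after the step. Co1-H1 goes from 1.46 Å through 1.48 Å in the transition state to 1.72 Å, and before the step Co1-C3 is 2.04 Å, at the saddle point 2.08 Å, after the step 2.20 Å. The alkene unit comes next. C3-C6 stands at 1.41 Å at the transition state, against 1.40 Å before the step and 1.50 Å after the step, and Co1-C6 goes from 2.04 Å in the transition structure to 1.96 Å after the step. The ligands complete the picture. Co1-P5 moves from 2.17 Å through 2.23 Å in the transition structure to 2.24 Å, and Co1-C4 reads 1.77 Å at the transition state, against 1.81 Å before the step and 1.75 Å after the step.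

The energies close the answer. The zero is the first minimum, in gas-phase electronic energy. The forward climb meets a 9.8 kcal/mol barrier, with 8.5 kcal/mol for the reverse step. The path started from one initial conformer. Counted from the start, the final form is 1.3 kcal/mol higher. Electronic energies contain no zero-point energy, and a hydrogen moves in this step. The drawing fixed which carbon ends on cobalt, and the calculation did not choose it.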